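A: The step as drawn is `c1([O-])on[n+](-c2ccc(cc2)C)c1C[N:9]1CCCCC1.[Br:1][CH2:6]C=C>>C1C[N+:9](CCC1)(Cc1[n+](-c2ccc(C)cc2)noc1[O-])[CH2:6]C=C.[Br-:1]`. N9-C6 has to form and C6-Br1 has to break. What happens here is a displacement of halide from an alkyl halide by a tertiary amine.

B: What sits on the two reacting atoms?

A: N9 carries three carbons: two belong to its own ring, and the third is a methylene group that links it to the other ring of the substrate. The saturated ring has six members. The other ring has five members and bears two formal charges, a positive one on a ring nitrogen and a negative one on an oxygen outside the ring. C6 carries Br1, two hydrogens and a vinyl group.

B: And in the product?

A: N9 bears four carbons and a formal positive charge, with C6 among those carbons. Br1 is lost as bromide.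

B: How long are N9-C6 and C6-Br1 in the transition state?

A: The transition state has N9-C6 at 2.08 Å and C6-Br1 at 2.52 Å in the transition structure.

B: And the same two bonds on either side of it?

A: The computation shows C6-Br1 measuring 1.96 Å at the reactant end and N9-C6 measuring 1.52 Å at the path's end.

B: Can we say anything further about those two bonds at the saddle point?

A: Yes. Here, charges and Wiberg bond orders were taken from GFN2-xTB. The saddle point has N9-C6 with a bond order of 0.30 in the transition state and C6-Br1 with a bond order of 0.49.

B: Which partner gives electrons to the other there?

A: The substrate has given up charge at the saddle point, and the allyl bromide has taken up charge at the saddle point.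

B: How high is the barrier?

A: A word on the convention: barriers count from the separate molecules, in gas-phase electronic energy, where nothing else is named. OrbMol v2 (a neural network potential) provided both geometries and energies. This step has a barrier that comes to 17.4 kcal/mol. A single starting conformer lies behind the barrier. The potential mimics ωB97M-V with def2-TZVPD.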